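The one bond to break in `C[Si](C)(C)[C:6]1=[CH:1][O:4][C@H:3]1C>>C[Si](C)(C)/[C:6](=[CH:3]/C)[CH:1]=[O:4]` is O4-C3, and no bond between a new pair of atoms has to be made. The step drawn here, read from left to right, is a four-electron ring opening of a 2H-oxete. The reactant is a four-membered ring of three carbons and one oxygen. Going round it, C6 is double-bonded to C1, C1 is single-bonded to O4, O4 is single-bonded to C3, and C3 is single-bonded to C6. So the ring holds one carbon-carbon double bond, and O4 links a doubly bonded carbon, C1, to a saturated carbon, C3. Now the substituents. C6 carries the trimethylsilyl group and no hydrogen. C1 carries one hydrogen. C3 carries one hydrogen and one methyl group, and it is the one stereocentre drawn in the reactant. O4 has its two ring bonds and nothing else. Now the changes, all of them among these four ring atoms. O4-C3 breaks, and that is the one connection lost. O4-C1 rises to a double bond. C6-C3 rises to a double bond. C1-C6 drops to a single bond. The bond from C6 to silicon and the bond from C3 to its methyl group stay as drawn. The product is an open chain with an aldehyde group at C1, which keeps its hydrogen, and a new double bond from C6 to C3. Across that double bond, the methyl group on C3 is drawn on the side of C1 and the hydrogen on C3 on the side of silicon. Gas phase, electronic energies, barriers from the reactant at its lowest located minimum; the geometries come from B3LYP-D3(BJ)/def2-SVP. The barrier of this step: 28.5 kcal/mol at B3LYP/def2-SVP; 27.8 kcal/mol at B3LYP-D3(BJ)/def2-SVP; the move, -0.7 kcal/mol. Eight of ten of the 206 steps of its class computed alike show a move between -0.9 kcal/mol and 0.0 kcal/mol, with a median of -0.5 kcal/mol: this step lies inside that span. A small median move, -0.5 kcal/mol: on a next step of this class computed alike allow for 0.5 kcal/mol around the barrier at B3LYP/def2-SVP with the median added: so near the sum came to the barrier at B3LYP-D3(BJ)/def2-SVP in eight of ten or more of these steps. For this step the sum is 28.0 kcal/mol and the barrier at B3LYP-D3(BJ)/def2-SVP 27.8 kcal/mol: 0.2 kcal/mol apart, within the allowance.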